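In `C/[CH:7]=[C:1](/C)[C@@H:5](O)[C:4](=O)O>>C[C@H:7]([C:4](=O)O)/[C:1](C)=[CH:5]\O`, C4-C7 forms and C5-C4 breaks. What is called its class here: steps of two public data sets, computed anew, whose bonds form, break and change in order between the same elements and in the same pattern as this one's. The reactant `C/[CH:7]=[C:1](/C)[C@@H:5](O)[C:4](=O)O` is an open-chain carboxylic acid whose main chain runs from the carboxyl carbon C4 through C5 and C1 to C7, and on to a terminal methyl group. C5 carries the hydroxyl group, one hydrogen and the carboxyl group, and it is the one stereocentre of the molecule as drawn. The hydroxyl group therefore stands on the carbon next to the carboxyl group, and that same carbon is allylic, for its neighbour C1 is one end of the only carbon-carbon double bond. C1 bears a methyl group besides C5 and C7. C7, the other end of the double bond, bears a methyl group and one hydrogen. The step takes the carboxyl group from one end of the three-carbon unit C5, C1, C7 to the other end. C5-C4 breaks and C4-C7 forms in the same step, while C5-C1 rises to a double bond and C1-C7 drops to a single bond. C4 keeps both its oxygens, the hydroxyl group stays on C5, and no bond to hydrogen changes. At the saddle point the reacting atoms C4, C5, C1 and C7 form a ring of four atoms. The product `C/[C:1](=[CH:5]/O)[C@H:7](C)[C:4](=O)O`, an isomer of the reactant, is an enol: C5 now bears its hydroxyl group on a double bond, and C7 is a stereocentre that holds the carboxyl group, its methyl group, one hydrogen and C1. On geometries from B3LYP-D3(BJ)/def2-SVP throughout: electronic energies in the gas phase, with barriers from the minimum at the reactant end of the path. The barrier of this step: 72.7 kcal/mol at M06-2X/def2-TZVP; 74.9 kcal/mol at ωB97M-V/def2-TZVP; the move, +2.2 kcal/mol. The 808 steps of its class computed alike show +0.4 kcal/mol in the median for that change, eight of ten between -1.1 kcal/mol and +2.2 kcal/mol: this step lies at the upper edge of that span. The class's median move, +0.4 kcal/mol, is small: what counts on a next step of this class computed alike is the allowance: the barrier at M06-2X/def2-TZVP with the median added came within 1.8 kcal/mol of the barrier at ωB97M-V/def2-TZVP in eight of ten or more of these steps. On this step itself 72.7 kcal/mol with the median added gives 73.1 kcal/mol, 1.8 kcal/mol from the 74.9 kcal/mol at ωB97M-V/def2-TZVP: within that allowance; without the median added the miss is 2.2 kcal/mol; this step is itself among the 808 steps counted.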